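`C[N:4]1[C:8](=[O:1])[C:2](=O)[C:9](Cl)=[C:7]1c1c(F)c(F)c(F)c(F)c1F>>C/[N:4]=[C:7](\c1c(F)c(F)c(F)c(F)c1F)[C:9](Cl)=[C:2]=O.[C-:8]#[O+:1]`

`COc1cccc([C:7]2=[C:9](Cl)[C:2](=O)[C:8](=[O:1])[N:4]2C)c1>>COc1cccc(/[C:7]([C:9](Cl)=[C:2]=O)=[N:4]\C)c1.[C-:8]#[O+:1]`

Taken from left to right as drawn, each of the two reactions is a loss of carbon monoxide from a pyrrole-2,3-dione to an imidoylketene.

In the pentafluorophenyl member and the 3-methoxyphenyl member alike, the left-hand side is one molecule with a five-membered ring of one nitrogen and four carbons. That ring runs from N4 through C8, C2, C9 and C7 back to N4; C8 carries O1 as a carbonyl oxygen, C2 carries a second carbonyl oxygen, and C9 and C7 share the ring's double bond. The right-hand side of each reaction is two molecules: carbon monoxide, made of C8 and O1, and an open-chain imidoylketene, in which N4, C7, C9 and C2 form a chain that ends in the oxygen on C2. The bonds N4-C8 and C8-C2 break, and the ring is gone. C8-O1 is a triple bond on the right-hand side. N4-C7 rises to a double bond, C2-C9 rises to a double bond, and C9-C7 drops to a single bond. The one changed group stands on C7 on both sides: a pentafluorophenyl ring in the pentafluorophenyl member, a 3-methoxyphenyl ring in the 3-methoxyphenyl member. C7 is an atom whose bonds change, and the group is attached directly to it. The two bonds that break lie further off, neither of them touching C7.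

What is compared throughout is the reaction energy at B3LYP-D3(BJ)/def2-SVP in the gas phase; either member's reaction energy is a difference between the separate, relaxed molecules of the two sides: right-hand side less left-hand side; lower means more negative or less positive, and a lower member is named only where the two differ by more than 1.0 kcal/mol; reactants and products keep the structures optimised at B3LYP-D3(BJ)/def2-SVP, where their harmonic frequencies are computed as well; zero-point correction means adding, for each molecule, the energy that its harmonic vibrations keep at absolute zero.

The pentafluorophenyl member's reaction energy in electronic energy amounts to 43.8 kcal/mol, the 3-methoxyphenyl member's to 47.3 kcal/mol: the pentafluorophenyl member is lower in reaction energy by 3.5 kcal/mol.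

For the reaction energy in the zero-point-corrected energy the calculation returns 39.0 kcal/mol for the pentafluorophenyl member and 42.5 kcal/mol for the 3-methoxyphenyl member; the two differ by 3.5 kcal/mol, with the pentafluorophenyl member the lower.

On paper, the 3-methoxyphenyl member's reaction forwards and the pentafluorophenyl member's backwards add up to an exchange, whose energy is the 3-methoxyphenyl member's reaction energy less the pentafluorophenyl member's.

Between electronic energy and the zero-point-corrected energy the shifts in reaction energy are -4.8 kcal/mol for the pentafluorophenyl member, -4.8 kcal/mol for the 3-methoxyphenyl member; the difference is +3.5 kcal/mol both times: unchanged to the tenth.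

Within the class (252 counted pairs from 158 reactions), 0.1 kcal/mol is the median size of a difference's change, 4.8 kcal/mol that of a reaction energy's shift; in eight pairs out of ten the change is 0.2 kcal/mol or less; of 196 pairs with a lower member in electronic energy, that member is still the lower in the zero-point-corrected energy in 195, the other one in none, and the call is too close in 1; this pair was itself counted for the class.

On a further pair from this class, no correction is applied: the difference in electronic energy is taken over in the zero-point-corrected energy, and eight times out of ten that misses by 0.2 kcal/mol or less; the ranking is kept in 195 of 196 ranked pairs; a difference changes by 0.1 kcal/mol in the median, a reaction energy on its own shifts by 4.8 kcal/mol: at least twice as much; the accuracy of the harmonic treatment is not what these counts test.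

The rule holds exactly here: the difference is the same to the tenth at both settings; the pentafluorophenyl member stays the lower member, in electronic energy and in the zero-point-corrected energy.

How often such an estimate holds was counted on some computed cases of the class; for further cases it may hold less often.

B3LYP-D3(BJ)/def2-SVP puts the electronic reaction energies too high: on the same geometries ωB97M-V/def2-TZVP gives +33.5 kcal/mol for the pentafluorophenyl member and +36.7 kcal/mol for the 3-methoxyphenyl member.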